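We begin with what the forecaster could see. It had the two structures, the bonds that change, the level of theory, the medium and the question, and it saw no number from the calculation. It had to work from the drawing alone. Let us put that drawing on the board: `C[Si](C)(C)[C:9]([CH2:4][C@@H:8](F)[CH:1]=[CH2:3])=[CH2:7]>>C[Si](C)(C)[C:9](=[CH2:4])[CH2:7][CH2:3]/[CH:1]=[CH:8]\F`.

As drawn, from left to right, this step is a Cope rearrangement.

Let us walk along the chain of the reactant. C9 carries the trimethylsilyl group. It stands double-bonded to the methylene end C7 and singly bonded to C4. C4 is a methylene joined to C8. C8 carries the fluorine and is joined to C1, and C1 stands double-bonded to the terminal C3. Now we read the product in the same way. C3-C7 forms and C8-C4 breaks. C1-C8 and C4-C9 each rise to a double bond, and C3-C1 and C9-C7 each drop to a single bond. If we follow C3, C1, C8, C4, C9 and C7 around the board, these six atoms make up the ring of reacting atoms.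

What can we reason from this much? The forecaster reasoned that the barrier would be set mainly by the loss of one pi bond, and that the developing sigma bond would pay back part of that cost, but the premise is mistaken: the pi bonds only shift, and the bond that is lost is the sigma bond C8-C4. It reasoned that the trimethylsilyl group on C9 would lower the barrier by a small amount. The forecaster thought that the fluorine on C8 would loosen the breaking bond C8-C4. It expected C8-C4 to be noticeably longer than C3-C7 at the transition state. The forecaster judged that the reaction would be close to thermoneutral or mildly downhill, and it concluded that the transition state would be central.

Now we take up the climb. Energies are given in electronic energy at PBE0-D3(BJ)/def2-SVP//B3LYP-D3(BJ)/def2-SVP in the gas phase and a barrier is counted from the reactant at its lowest located minimum, unless something else is named. The calculation gives a 32.1 kcal/mol barrier above the reactant at its lowest located minimum, in electronic energy at PBE0-D3(BJ)/def2-SVP//B3LYP-D3(BJ)/def2-SVP in the gas phase. The blind forecast of 30.0 kcal/mol for the barrier in electronic energy above the reactant at its lowest located minimum at PBE0-D3(BJ)/def2-SVP//B3LYP-D3(BJ)/def2-SVP in the gas phase came out 2.1 kcal/mol too low. Next on the board comes a 0.2 kcal/mol reaction energy between the reactant and the product, each at its lowest located minimum, in electronic energy at PBE0-D3(BJ)/def2-SVP//B3LYP-D3(BJ)/def2-SVP in the gas phase. The path has a single stage.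

Let us go to the geometry and write up the new bond. For C3-C7 we have a C3-C7 distance of 1.55 Å at the product end of the path, and the optimised structure has a C3-C7 distance of 2.03 Å at the transition state. The forecast of 2.02 Å for C3-C7 came out 0.01 Å too short, which counts as a hit.

The bond that breaks goes beside it on the board. Turning to C8-C4, the calculation has a C8-C4 distance of 1.53 Å at the reactant end of the path and a C8-C4 distance of 2.01 Å at the transition state. The forecast of 2.18 Å for C8-C4 came out 0.17 Å too long. Side by side, C3-C7 at the transition state, 2.03 Å, and C8-C4, 2.01 Å, are about the same.

What do the electrons do at this point of the path? Charges are IAO charges and bond orders are Wiberg bond orders in the IAO basis, at B3LYP-D3(BJ)/def2-SVP. At the two bonds named in the drawing we read C3-C7 with a bond order of 0.51 at the transition state and C8-C4 with a bond order of 0.50. The fragment that carries the fluorine shows C1-C8 with a bond order of 1.38 and C3-C1 with a bond order of 1.41. The fragment that carries the trimethylsilyl group shows C4-C9 with a bond order of 1.39 and C9-C7 with a bond order of 1.40.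

We can also write the charges at both ends of the breaking bond on the board. The calculation places a charge of 0.19 e on C8 at the reactant end of the path and a charge of 0.16 e on C8 at the transition state. The other end has a charge of -0.24 e on C4 at the reactant end of the path and a charge of -0.25 e on C4 at the transition state.

How far along the path does the saddle point stand? C3-C7 has made 52% of its change in bond order, and C8-C4 has made 49% of its change in bond order. On average the two forming and breaking bonds stand at 51% of their change in bond order. The blind forecast that the transition state would be central holds: the saddle point is central.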